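The bonds that have to be broken in `N#C[C:2]1=[C:4](c2ccc(C(F)(F)F)cc2)[C@@H:3]2O[C@H:7]1[CH:6]=[CH:9]2>>N#C[c:2]1[c:4](-c2ccc(C(F)(F)F)cc2)[cH:3]o[cH:7]1.[CH:9]#[CH:6]` are C3-C9 and C7-C6; every other change is a change of order between atoms that stay bonded. The step drawn here, read from left to right, is a retro-Diels-Alder loss of an alkyne from a 7-oxanorbornadiene to a furan. The reactant is a bicycle with two bridgehead carbons, C3 and C7, each bearing one hydrogen and each bonded to the bridging oxygen. Two carbon bridges span the same bridgeheads. One runs from C3 through C4 and C2 to C7, with a double bond between C4 and C2. The other runs from C3 through C9 and C6 to C7, with a double bond between C6 and C9. The two carbon bridges and the bridgeheads make up a six-membered ring, and each carbon bridge also closes a five-membered ring with the oxygen. C2 bears the cyano group. C4 bears a phenyl ring that carries a trifluoromethyl group para to C4. C6 and C9 bear one hydrogen each and no other substituent. Bridgehead C3 is bonded to the aryl-bearing C4, and bridgehead C7 to the cyano-bearing C2. With C3-C9 and C7-C6 broken, the unsubstituted bridge separates as ethyne, and C6-C9 rises to a triple bond. The new ring is the furan of the oxygen, C3, C4, C2 and C7: in the drawing with localised bonds, C3-C4 and C2-C7 rise to double bonds and C4-C2 drops to a single bond. C3 and C7 each keep one hydrogen as ring carbons of the furan, and C6 and C9 each keep one hydrogen in ethyne. Electronic energies in the gas phase, barriers from the reactant at its lowest located minimum; both levels on geometries from B3LYP-D3(BJ)/def2-SVP. At M06-2X/def2-TZVP this step's barrier is 39.7 kcal/mol, at ωB97M-V/def2-TZVP 43.0 kcal/mol: a move by +3.3 kcal/mol. Its class, 193 steps computed alike, has a median of +3.8 kcal/mol for that change, with eight of ten from +3.3 kcal/mol to +4.4 kcal/mol: this step lies at the lower edge of that span. The barrier at M06-2X/def2-TZVP with the class's median added came within 0.6 kcal/mol of the barrier at ωB97M-V/def2-TZVP in eight of ten or more of these steps: allow for as much on a next step of the class. For this step too the sum came within the allowance: 43.5 kcal/mol, 0.5 kcal/mol from its barrier at ωB97M-V/def2-TZVP; taken as it is, the barrier at M06-2X/def2-TZVP misses that at ωB97M-V/def2-TZVP by 3.3 kcal/mol; this step is itself among the 193 steps counted.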